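`CO/[C:1](=[N:5]\C)[N-:3][N+:6]#[C:7]c1ccccc1Cl`

A methoxy group on C1, a methyl group on N5 and a chlorophenyl group on C7 stand at the reacting atoms of `CO/[C:1](=[N:5]\C)[N-:3][N+:6]#[C:7]c1ccccc1Cl>>CO[c:1]1[n:5](C)[c:7](-c2ccccc2Cl)[n:6][n:3]1`. As drawn, from left to right, this step is a ring closure of an N-imidoyl nitrile imine to a 4H-1,2,4-triazole. The chlorine stands on the aryl carbon next to the one bonded to C7. The reactant is an open chain of five labelled atoms in the sequence N5, C1, N3, N6, C7. C1 is joined to N5 by a double bond and to N3 by a single bond, and a triple bond joins N6 to C7. N3 carries a formal negative charge and its neighbour N6 a formal positive charge. The new bond is C7-N5, between the two ends of the chain. N5 and C7 each have two neighbours in the reactant and three in the product. The product holds a five-membered ring of two carbons and three nitrogens and carries no formal charge. In the alternating drawing of that ring, C1-N5 drops to a single bond and N3-C1 rises to a double bond. C7-N6, a triple bond in the reactant, is a double bond in the same drawing. The geometries are those optimised in the gas phase, and a solvent model enters by single-point energies on them; barriers are heights above the reactant at its lowest located minimum; every barrier here is an electronic energy at B3LYP-D3(BJ)/def2-SVP. From the gas phase to a conductor-like polarizable continuum model of acetonitrile this step's barrier goes from 6.3 kcal/mol to 7.2 kcal/mol; the shift with the change of medium is +0.9 kcal/mol. With 65 steps of this class counted, the median of the shifts is +0.9 kcal/mol, and +0.1 kcal/mol to +1.4 kcal/mol is the span of eight in ten; this step belongs to those counted and lies within that span. Where a further step of this class comes in, the barrier in the gas phase plus 0.9 kcal/mol serves as the estimate of the one in the conductor-like model of acetonitrile; that estimate has a margin of 0.8 kcal/mol (so far does the span reach from its median); no error of a continuum model is in that margin, only the spread of the shift; more than half of the median shift is margin here (0.8 kcal/mol of 0.9 kcal/mol): the direction carries to a further step, the size much less so. Put to this step, the rule gives 6.3 kcal/mol plus 0.9 kcal/mol, or 7.2 kcal/mol: to the tenth the barrier computed in the conductor-like model of acetonitrile; had nothing been added, 0.9 kcal/mol would lie between the two.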